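Start with what sits where in `COC[C:8]#[N+:2][N-:6][C:9](C)=[CH2:4]>>COC[C:8]1=[N:2][N:6]=[C:9](C)[CH2:4]1`. C8 is the carbon end of the carbon-nitrogen triple bond, and it carries a methoxymethyl group. C4 is a bare methylene end, doubly bonded to C9. C9 carries a methyl group and is attached to N6. The formal charges are plus on N2 and minus on N6.

The step drawn here, read from left to right, is a 1,5-electrocyclisation of an N-vinyl nitrile imine.

One bond forms: C8-C4. The product as drawn holds a five-membered ring. The rest is reshuffling around that ring. C9-C4 drops to a single bond, N6-C9 rises to a double bond, and C8-N2 goes from triple to double. N6-N2 is drawn single on both sides, and both formal charges are gone in the product. The methyl group on C9 and the methoxymethyl group on C8 keep their bonds as drawn.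

Open questions for the transition state: how far apart are C8 and C4 there? How much of the new bond exists at that point, and where do the other bonds stand? Does charge pass between the two closing carbons? Then how high is the climb, and where does the step end?

The bond orders are of Wiberg's kind, in the IAO basis and the charges are IAO charges, at B3LYP-D3(BJ)/def2-SVP.

The optimised saddle point has a C8-C4 distance of 2.39 Å at the transition state, against a C8-C4 distance of 1.50 Å at the product end of the path. The calculation has C8-C4 with a bond order of 0.31 at the transition state, and C8-C4 has made 25% of its change in bond order. Around the chain, the same structure carries C9-C4 with a bond order of 1.56, N6-C9 with a bond order of 1.29 and N6-N2 with a bond order of 1.36. Next along the chain comes C8-N2 with a bond order of 2.01. The saddle point is early. The path runs in one stage. The motion across the saddle appears as a single imaginary frequency of 439i cm-1.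

Now the charges on the closing carbons. One end shows C8 with a charge of -0.05 e at the reactant end of the path, then C8 with a charge of 0.02 e at the transition state. The other end shows C4 with a charge of -0.37 e at the reactant end of the path, then C4 with a charge of -0.38 e at the transition state.

Now the climb. Unless the sentence names something else, read every energy as electronic energy at PBE0-D3(BJ)/def2-SVP on geometries from B3LYP-D3(BJ)/def2-SVP in the gas phase and every barrier as measured from the minimum at the reactant end of the path. For this ring closure the calculation arrives at a barrier of 16.0 kcal/mol at PBE0-D3(BJ)/def2-SVP//B3LYP-D3(BJ)/def2-SVP in the gas phase, in electronic energy, above the minimum at the reactant end of the path. Does a continuum medium move that barrier? Going from the gas phase to the SMD (solvation model based on density) continuum model of acetonitrile at B3LYP-D3(BJ)/def2-SVP, in electronic energy, moves the barrier, counted from the reactant at its lowest located minimum, by 0.8 kcal/mol: the two values count as about the same. The step closes with a reaction energy of -45.1 kcal/mol at PBE0-D3(BJ)/def2-SVP//B3LYP-D3(BJ)/def2-SVP in the gas phase, in electronic energy, between the minima at the two ends of the path.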